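As drawn, both reactions pair the same furan, `COc1ccoc1`, with an aldehyde, and the 3-furyl member can be followed atom by atom: `CO[c:7]1[cH:9][cH:8]o[cH:3]1.c1cc(C[CH:5]=[O:2])co1>>CO[C:7]1=[CH:9][C@H:8]2O[C@@H:3]1[O:2][C@H:5]2Cc1ccoc1`. The furan carries its methoxy group on C7, and C7 is bonded to C3 and to C9. C3 and C8 each stand next to the ring oxygen and each bears one hydrogen. The aldehyde carbon C5 bears one hydrogen and a methylene group. The partner is `[O:2]=[CH:5]Cc1ccoc1` in the 3-furyl member and `[O:2]=[CH:5]CF` in the fluoro member. Two bonds form, C8-C5 and C3-O2. In the product C5-O2, C3-C7 and C8-C9 drop to single bonds, and C9-C7 rises to a double bond.

The one change sits on the methylene group: a fluorine in one member, a 3-furyl ring in the other. The methylene carbon that holds the change is bonded directly to C5, an atom that gains a bond. The furan is the same in both.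

The forecaster reasoned that electron flow from the methoxyfuran into the carbonyl would carry the step. The forecaster reasoned that the fluorine would polarise the carbonyl through the sigma framework and that C5 would become a better acceptor for C8. The forecaster judged that the furylmethyl group would have a weak effect on the carbonyl and would take up more room. The forecaster concluded that the fluoro member would have the lower barrier, and it reasoned that the gap would be moderate.

Unless something else is named, an energy here is an electronic energy at ωB97M-V/def2-TZVP on geometries from B3LYP-D3(BJ)/def2-SVP in the gas phase and a barrier is counted from the separated molecules. The blind forecast that the fluoro member would have the lower barrier holds: the barrier in electronic energy above the separated molecules at ωB97M-V/def2-TZVP//B3LYP-D3(BJ)/def2-SVP in the gas phase for the fluoro member, 20.7 kcal/mol, is lower than that for the 3-furyl member, 23.4 kcal/mol. On the size of the gap, the blind forecast of 2.0 kcal/mol for the gap by which the fluoro member would lie below the other, both barriers taken in electronic energy above the separated molecules at ωB97M-V/def2-TZVP//B3LYP-D3(BJ)/def2-SVP in the gas phase, came out 0.7 kcal/mol too small, which counts as a hit. In the calculation, the barrier in electronic energy above the separated molecules at ωB97M-V/def2-TZVP//B3LYP-D3(BJ)/def2-SVP in the gas phase of the 3-furyl member lies 2.7 kcal/mol above that of the fluoro member.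

At each transition state the reacting atoms form a ring of six atoms, endo in shape. The bond to ask about is C8-C5, the one that reaches the carbon beside the change, and C3-O2 is the other new bond. Charges are IAO charges and bond orders are Wiberg bond orders in the IAO basis, at B3LYP-D3(BJ)/def2-SVP. C8-C5 is further along than C3-O2 at the transition state of the 3-furyl member, and at the transition state of the fluoro member, C8-C5 is further along than C3-O2.

The charge on the carbon beside the change comes next. The optimised structures show a charge of 0.13 e on C5 at the transition state of the 3-furyl member and a charge of 0.11 e on C5 at the transition state of the fluoro member. The two members are about the same in the mean share of their change in bond order that the two forming bonds have made, the charge on C8, the charge on C3, the charge on O2 and the synchronicity, all at the transition state. On the place of the saddle point along the path, the transition state is central in both members.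

Where the step ends, the reaction energy in electronic energy between the separate, relaxed molecules of the two sides at ωB97M-V/def2-TZVP//B3LYP-D3(BJ)/def2-SVP in the gas phase for the fluoro member, -6.5 kcal/mol, is lower than that for the 3-furyl member, -4.9 kcal/mol. Finally, the barrier in electronic energy above the separated molecules at B3LYP-D3(BJ)/def2-SVP in the gas phase for the 3-furyl member, 20.8 kcal/mol, is higher than that for the fluoro member, 18.2 kcal/mol.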